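`c1ccc([CH:4]=[N+:2]=[N-:8])cc1.C[C:1]#[C:3]C(F)(F)F`

The ring in which the bonds change has five atoms, C4, N2, N8, C3 and C1, and the drawn reaction shows where each of them comes from: `c1ccc([CH:4]=[N+:2]=[N-:8])cc1.C[C:1]#[C:3]C(F)(F)F>>C[C:1]1=[C:3](C(F)(F)F)[N:8]=[N:2][C@H:4]1c1ccccc1`.

As drawn, from left to right, this step is a 1,3-dipolar cycloaddition of a diazo compound to an alkyne.

The carbon C4 of the diazo compound carries the phenyl group and a hydrogen. In the alkyne, C1 carries the methyl group and C3 the trifluoromethyl group. C4-C1 and N8-C3 are the two new bonds. C4-N2 drops to a single bond, and the triple bond C1-C3 of the alkyne stands as a double bond in the product.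

How high is the saddle point on the way to that ring, and above what is its height counted? Both questions need a convention. Unless something else is named, an energy here is an electronic energy at ωB97M-V/def2-TZVP on geometries from B3LYP-D3(BJ)/def2-SVP in the gas phase and a barrier is counted from the separated molecules. On that footing the step has a barrier of 13.6 kcal/mol above the separated molecules, in electronic energy at ωB97M-V/def2-TZVP//B3LYP-D3(BJ)/def2-SVP in the gas phase.

Is the pair of separated molecules the one place to count from? The two partners also meet in a complex at the reactant end of the path, and that minimum is a starting point of its own. Counted from there, the same saddle point carries a barrier of 19.1 kcal/mol above the complex of the two partners, in electronic energy at ωB97M-V/def2-TZVP//B3LYP-D3(BJ)/def2-SVP in the gas phase. How far apart do the two starting points lie at the level of the geometries? Counted from the complex of the two partners the barrier in electronic energy at B3LYP-D3(BJ)/def2-SVP in the gas phase is 7.5 kcal/mol higher than counted from the separated molecules. The depth of the complex is no sharp number here: in a double-zeta basis close partners borrow each other's basis functions, and that lowers both the complex and the transition state by a few kcal/mol against the separated molecules.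

What do other levels make of the same structures? On the geometries optimised at B3LYP-D3(BJ)/def2-SVP, the saddle point's and those of the minima on both sides, the barrier in electronic energy above the separated molecules in the gas phase comes to 10.8 kcal/mol at B3LYP-D3(BJ)/def2-SVP, 10.3 kcal/mol at PBE0-D3(BJ)/def2-SVP, 13.7 kcal/mol at ωB97X-D/6-311+G(d,p), 13.5 kcal/mol at ωB97X-D/def2-SVP and 13.6 kcal/mol at ωB97M-V/def2-TZVP.

How does each of them stand against the level that built the geometries? To begin with, set against B3LYP-D3(BJ)/def2-SVP, PBE0-D3(BJ)/def2-SVP//B3LYP-D3(BJ)/def2-SVP moves the barrier, counted from the separated molecules, by 0.5 kcal/mol: the two values count as about the same; both barriers are in electronic energy in the gas phase. Next, set against B3LYP-D3(BJ)/def2-SVP, ωB97X-D/6-311+G(d,p)//B3LYP-D3(BJ)/def2-SVP raises the barrier, counted from the separated molecules, by 2.9 kcal/mol; both barriers are in electronic energy in the gas phase. The last of the three comparisons runs the same way: set against B3LYP-D3(BJ)/def2-SVP, ωB97X-D/def2-SVP//B3LYP-D3(BJ)/def2-SVP raises the barrier, counted from the separated molecules, by 2.7 kcal/mol; both barriers are in electronic energy in the gas phase.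

Does a continuum around the molecules move the barrier? One solvent comes first, in two models. Here the barrier, counted from the separated molecules, moves by 0.3 kcal/mol on the way from the gas phase into a conductor-like polarizable continuum model of acetonitrile, at B3LYP-D3(BJ)/def2-SVP, in electronic energy: the two values count as about the same. In the second model, the barrier, counted from the separated molecules, moves by 0.1 kcal/mol on the way from the gas phase into the SMD (solvation model based on density) continuum model of acetonitrile, at B3LYP-D3(BJ)/def2-SVP, in electronic energy: the two values count as about the same. The other solvent comes next, again in two models. Here the barrier, counted from the separated molecules, moves by 0.3 kcal/mol on the way from the gas phase into a conductor-like polarizable continuum model of toluene, at B3LYP-D3(BJ)/def2-SVP, in electronic energy: the two values count as about the same. In the second model, the barrier, counted from the separated molecules, moves by 0.5 kcal/mol on the way from the gas phase into the SMD (solvation model based on density) continuum model of toluene, at B3LYP-D3(BJ)/def2-SVP, in electronic energy: the two values count as about the same.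

Where does the step lead? The product `C[C:1]1=[C:3](C(F)(F)F)[N:8]=[N:2][C@H:4]1c1ccccc1` is a ring of five atoms, with the phenyl group on C4 and a hydrogen beside it.

The step has a reaction energy of -43.0 kcal/mol between the minima at the two ends of the path, in electronic energy at B3LYP-D3(BJ)/def2-SVP in the gas phase.

The path shows a reaction energy of -49.3 kcal/mol between the minima at the two ends of the path, in electronic energy at ωB97M-V/def2-TZVP//B3LYP-D3(BJ)/def2-SVP in the gas phase.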